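What has to happen to the bonds in `O=[C:1]=[CH2:5].FC[C:3]#[CH:4]>>O=[C:1]1[CH2:5][CH:4]=[C:3]1CF`, and how high is the barrier of this step?

Two bonds have to be made, C5-C4 and C1-C3, while C5-C1 drops to a single bond and C3-C4 drops to a double bond. As drawn, from left to right, this step is a [2+2] cycloaddition of a ketene with an alkyne to a cyclobutenone.

Take the two molecules one at a time. The ketene `[CH2:5]=[C:1]=O` is a chain of three heavy atoms: oxygen, C1 and C5. C1 stands in the middle, with a double bond to oxygen on one side and a double bond to C5 on the other, and it bears no hydrogen. C5 is the methylene end and bears two hydrogens. The alkyne `[CH:4]#[C:3]CF` has its triple bond between C3 and C4. C4 is the terminal carbon and bears one hydrogen. C3 is the inner carbon and bears the fluoromethyl group, whose carbon and fluorine stay as drawn throughout.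

Now pair the reacting atoms. The methylene end C5 meets the terminal carbon C4, and the central ketene carbon C1 meets C3, the alkyne carbon with the fluoromethyl group. No bond breaks outright in the drawing, and the carbon-oxygen double bond stays in place. What is new in the product `O=[C:1]1[CH2:5][CH:4]=[C:3]1CF` is a ring of four carbons, closed by the two new bonds. C1 is now a ring ketone carbon bonded to C5 and C3, C5 is a ring methylene, and the ring double bond joins C3, still bearing the fluoromethyl group, to C4, still bearing its hydrogen.

Counted from the separated molecules: electronic energies, gas phase, geometries from B3LYP-D3(BJ)/def2-SVP throughout. At B3LYP-D3(BJ)/def2-SVP this step's barrier is 24.7 kcal/mol, at ωB97M-V/def2-TZVP 31.5 kcal/mol: a move by +6.8 kcal/mol. Over 51 steps of the class, computed alike, that change has a median of +6.7 kcal/mol; its middle eight tenths run from +5.7 kcal/mol to +7.8 kcal/mol: this step lies inside that span. For a next step of this class computed alike: add the class's median to the barrier at B3LYP-D3(BJ)/def2-SVP and allow for 1.1 kcal/mol: in eight of ten or more of these steps the sum lay that near the barrier at ωB97M-V/def2-TZVP. This step's own sum, 31.4 kcal/mol, misses its barrier at ωB97M-V/def2-TZVP by 0.1 kcal/mol: within the allowance; without the median added the miss is 6.8 kcal/mol; this step is one of the 51 steps counted.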